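`C[Si:6](C)(C)[N:8](c1ccccc1)[CH:2]=[O:4]`

The trimethylsilyl group sits on N8, and the same nitrogen carries a phenyl ring and the formyl carbon C2, which is double-bonded to O4. The step as drawn is `C[Si:6](C)(C)[N:8](c1ccccc1)[CH:2]=[O:4]>>C[Si:6](C)(C)[O:4]/[CH:2]=[N:8]/c1ccccc1`. The step drawn here, read from left to right, is a 1,3-shift of a silyl group from nitrogen to oxygen. Si6-O4 forms and Si6-N8 breaks, while N8-C2 rises to a double bond and C2-O4 drops to a single bond.

The forecaster reasoned that silicon would readily expand its coordination. It pictured Si6 bridging N8 and O4 with both partial bonds intact. The forecaster thought that Si6 would never become a bare cation or anion. Distorting the geometry at Si6 toward a trigonal bipyramid should still cost energy. For the balance of the step, the forecaster reasoned that a silicon-oxygen bond would be stronger than a silicon-nitrogen bond. The phenyl ring should also conjugate more freely with the new carbon-nitrogen double bond. Loss of the amide delocalisation would count against the product, but the forecaster judged that loss small for a formyl group with an aryl group on nitrogen. The forecaster concluded that the product would lie below the reactant.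

For all that comes next, barriers are counted from the reactant at its lowest located minimum; unless something else is named they are given in electronic energy, in the gas phase, at ωB97M-V/def2-TZVP//B3LYP-D3(BJ)/def2-SVP. The calculation gives an 18.6 kcal/mol barrier in electronic energy above the reactant at its lowest located minimum at ωB97M-V/def2-TZVP//B3LYP-D3(BJ)/def2-SVP in the gas phase. As to the height of the saddle point, the blind forecast of 22.0 kcal/mol for the barrier in electronic energy above the reactant at its lowest located minimum at ωB97M-V/def2-TZVP//B3LYP-D3(BJ)/def2-SVP in the gas phase lies 3.4 kcal/mol over the calculated value.

The first term beyond the bare electronic energy is the zero-point energy, and with it the saddle point stands at an 18.2 kcal/mol barrier in electronic energy with zero-point energy above the reactant at its lowest located minimum at ωB97M-V/def2-TZVP//B3LYP-D3(BJ)/def2-SVP in the gas phase. The enthalpy of activation is the heat content of the saddle point minus that of the reactant, with zero-point and thermal vibrational energy included and the entropy term left out. Next comes a 17.8 kcal/mol barrier in enthalpy above the reactant at its lowest located minimum at ωB97M-V/def2-TZVP//B3LYP-D3(BJ)/def2-SVP in the gas phase. The free energy brings an 18.9 kcal/mol barrier in free energy (harmonic, 1 atm) above the reactant at its lowest located minimum at ωB97M-V/def2-TZVP//B3LYP-D3(BJ)/def2-SVP in the gas phase. Going from electronic energy to free energy (harmonic, 1 atm) at B3LYP-D3(BJ)/def2-SVP in the gas phase moves the barrier, counted from the reactant at its lowest located minimum, by 0.3 kcal/mol, which counts as about the same. A change of standard state leads to an 18.9 kcal/mol barrier in free energy (harmonic, 1 M) above the reactant at its lowest located minimum at ωB97M-V/def2-TZVP//B3LYP-D3(BJ)/def2-SVP in the gas phase. The separate treatment of low modes yields an 18.7 kcal/mol barrier in free energy (low modes after Grimme, 1 atm) above the reactant at its lowest located minimum at ωB97M-V/def2-TZVP//B3LYP-D3(BJ)/def2-SVP in the gas phase. Its counterpart for the other standard state is an 18.7 kcal/mol barrier in free energy (low modes after Grimme, 1 M) above the reactant at its lowest located minimum at ωB97M-V/def2-TZVP//B3LYP-D3(BJ)/def2-SVP in the gas phase.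

Another zero is the minimum at the reactant end of the path, and from there the calculation has an 18.6 kcal/mol barrier in electronic energy above the minimum at the reactant end of the path at ωB97M-V/def2-TZVP//B3LYP-D3(BJ)/def2-SVP in the gas phase.

The step has a 0.8 kcal/mol reaction energy in electronic energy between the separate, relaxed molecules of the two sides at ωB97M-V/def2-TZVP//B3LYP-D3(BJ)/def2-SVP in the gas phase. The path has a 0.8 kcal/mol reaction energy in electronic energy between the minima at the two ends of the path at ωB97M-V/def2-TZVP//B3LYP-D3(BJ)/def2-SVP in the gas phase. The path also shows a 2.6 kcal/mol reaction energy in electronic energy between the minima at the two ends of the path at B3LYP-D3(BJ)/def2-SVP in the gas phase. The blind forecast of -4.0 kcal/mol for the reaction energy in electronic energy between the separate, relaxed molecules of the two sides at ωB97M-V/def2-TZVP//B3LYP-D3(BJ)/def2-SVP in the gas phase lies 4.8 kcal/mol under the calculated value.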